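The bonds that have to be made and broken can all be read from the labelled reaction: `[N-:5]=[N+:6]=[O:1].Cc1ccc([C:4]#[C:3]C)cc1>>Cc1ccc(-[c:4]2[o:1][n:6][n:5][c:3]2C)cc1`. As drawn, from left to right, this step is a 1,3-dipolar cycloaddition of nitrous oxide to an alkyne. Two bonds have to be made, O1-C4 and N5-C3, and none has to break outright. Nitrous oxide, `[N-:5]=[N+:6]=[O:1]`, is a chain of three atoms: N5 at one end carries the formal negative charge, N6 in the middle carries the formal positive charge, and O1 stands at the other end, with a double bond drawn on each side of N6. The alkyne, `Cc1ccc([C:4]#[C:3]C)cc1`, has its triple bond between C3 and C4. C3 carries a methyl group, and C4 carries a para-tolyl ring. C4-C3 is a triple bond in the alkyne and a ring bond in the product, and O1-N6 drops to a single bond. The product, `Cc1ccc(-[c:4]2[o:1][n:6][n:5][c:3]2C)cc1`, is neutral as drawn and has a new five-membered ring made of O1, N6, N5, C3 and C4. In it, C4 bears O1 and the tolyl ring, and C3 bears N5 and the methyl group. In this class two molecules meet at the saddle point; level, geometries and harmonic frequencies: B3LYP-D3(BJ)/def2-SVP; ideal gases, 298.15 K, 1 atm each; barriers count from the separated molecules. Three terms lead from the electronic barrier to the free energy of activation: zero-point energy, thermal enthalpy, and minus the temperature times the entropy, each as a change. This step's barrier is 24.4 kcal/mol in electronic energy and 37.6 kcal/mol in free energy: a correction of +13.2 kcal/mol. At the saddle point the two partners travel and tumble as one body; the free motion that is lost shows in the entropy term, +13.3 kcal/mol by itself. Among 119 steps of this class the correction runs from +10.5 kcal/mol to +12.3 kcal/mol in four cases of five, with +11.0 kcal/mol as its median; the step told here lies over that range. Adding 11.0 kcal/mol to the electronic barrier of each of these steps gave the one in free energy to within 1.3 kcal/mol in at least four cases in five: the margin to keep. Tried on this step: 24.4 kcal/mol and 11.0 kcal/mol add up to 35.4 kcal/mol; the calculation gives 37.6 kcal/mol: 2.2 kcal/mol off, outside the margin.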